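Groups, straight off the drawing `N#C[C@@H:3]1[C:1](=O)[CH:9]=[C:6]1c1ncco1>>N#C/[CH:3]=[C:6](\c1ncco1)[CH:9]=[C:1]=O`: C3 carries a cyano group and one hydrogen, C6 carries an oxazole ring, joined through the ring carbon between its nitrogen and oxygen, and C9 carries one hydrogen. C1 is the carbonyl carbon, with its oxygen and no hydrogen.

The step drawn here, read from left to right, is an electrocyclic ring opening of a cyclobutenone to a vinylketene.

Reactant side, `N#C[C@@H:3]1[C:1](=O)[CH:9]=[C:6]1c1ncco1`: a ring of four carbons with a ketone in it and one ring double bond. Product side, `N#C/[CH:3]=[C:6](/[CH:9]=[C:1]=O)c1ncco1`: an open chain that runs from the cyano-bearing carbon to the ketene oxygen. In the reactant, C1 is bonded to C3 and C9, C6 is bonded to C3 and C9, and the double bond is C9-C6. C1-C3 breaks, and that opens the ring. No bond forms between atoms that were apart. C6-C3 rises to a double bond, C1-C9 rises to a double bond, and C9-C6 drops to a single bond. C1 ends up with two double bonds, one to C9 and one to its oxygen. C3 is drawn as a stereocentre in the reactant; on the product side it is an alkene carbon, and the drawing puts the cyano group and the oxazole ring cis across C6-C3.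

Only the level of the energy changes: the geometries are those of B3LYP-D3(BJ)/def2-SVP; the comparison is of electronic energies in the gas phase; a reaction energy is the difference between the minima at the two ends of the path. At M06-2X/def2-TZVP this step's reaction energy is -7.9 kcal/mol; at ωB97M-V/def2-TZVP it is -5.2 kcal/mol; that is a shift of +2.7 kcal/mol. Among the 127 steps counted for this class, the median shift is +2.6 kcal/mol, with eight of ten between +2.1 kcal/mol and +3.4 kcal/mol; this step is among those counted and lies inside that span. For a further step in this class, its reaction energy at M06-2X/def2-TZVP plus 2.6 kcal/mol stands for the one at ωB97M-V/def2-TZVP; the margin is 0.8 kcal/mol (how far the span above reaches from its median); that margin is on the change of level alone. For this step the rule yields -7.9 kcal/mol plus 2.6 kcal/mol, that is -5.3 kcal/mol; the calculation at ωB97M-V/def2-TZVP has -5.2 kcal/mol, a gap of 0.1 kcal/mol, inside the margin.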